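`[CH:7]#[CH:3].C1CCC([S:1][OH:6])C1>>C1CCC([S@@:1]([CH:3]=[CH2:7])=[O:6])C1`

`[CH:7]#[CH:3].c1cncc([S:1][OH:6])c1>>c1cncc([S@:1]([CH:3]=[CH2:7])=[O:6])c1`

The two reactions drawn here belong to one class: read from left to right, each is a syn addition of a sulfenic acid to an alkyne over five centres, giving the vinyl sulfoxide.

Ethyne is the partner in both reactions, its two carbon atoms labelled C3 and C7, and in both the second molecule carries the same reacting unit: S1 is bonded to the hydroxyl oxygen O6, and O6 is bonded to H6. In the same step C7-H6 forms, C3-S1 forms and O6-H6 breaks. C7-C3 is a triple bond in ethyne and a double bond in the product. O6 stays on S1, and S1-O6 goes from a single to a double bond as drawn. The one group changed from one member to the other is the group on S1. In the cyclopentyl member this group is a saturated ring of five carbon atoms. In the 3-pyridyl member it is a pyridine ring of six atoms, five carbons and one nitrogen, with one further ring carbon between the nitrogen and the carbon that bears the sulfur. In each member the group is attached through a ring carbon directly to S1, an atom that gains a bond. The products are cyclopentyl vinyl sulfoxide from the cyclopentyl member and 3-pyridyl vinyl sulfoxide from the 3-pyridyl member; in each, C7 is a methylene end and C3 links it to S1.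

One set of geometries, from B3LYP-D3(BJ)/def2-SVP, serves both levels; the two barriers have the same kind of zero: the separated molecules; every barrier below is an electronic energy in the gas phase; which barrier is the lower is said only for gaps over 1.0 kcal/mol.

The cyclopentyl member comes to a barrier of 12.0 kcal/mol at B3LYP/def2-SVP, the 3-pyridyl member to one of 13.1 kcal/mol, a gap of 1.1 kcal/mol with the cyclopentyl member as the lower.

The barriers at B3LYP-D3(BJ)/def2-SVP are 7.3 kcal/mol for the cyclopentyl member and 8.1 kcal/mol for the 3-pyridyl member; with 0.8 kcal/mol between the two, the barriers are too close to call.

Between B3LYP/def2-SVP and B3LYP-D3(BJ)/def2-SVP the two barriers move by -4.7 kcal/mol (the cyclopentyl member) and -5.0 kcal/mol (the 3-pyridyl member); the gap, the 3-pyridyl member's barrier less the cyclopentyl member's, goes from +1.1 kcal/mol to +0.8 kcal/mol: a move of 0.3 kcal/mol.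

For the 274 pairs counted in this class, which 197 reactions make up, the same change of level moves a barrier by 6.4 kcal/mol in the median and a pair's gap by 0.5 kcal/mol, sizes without sign; eight of ten gaps move by 1.0 kcal/mol or less; 125 of the pairs have a gap that is called at B3LYP/def2-SVP: at B3LYP-D3(BJ)/def2-SVP the order is kept in 93 of these, turned round in 1 and too close to call in 31; this pair is one of those counted.

With a further pair of the class in view, the gap at B3LYP-D3(BJ)/def2-SVP is estimated as the gap at B3LYP/def2-SVP, plus or minus 1.0 kcal/mol in eight cases of ten; against a gap's 0.5 kcal/mol, a barrier's own median move is 6.4 kcal/mol: twice as much or more; these numbers are on the change of level alone, not on how true either level is.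

This pair's own move of the gap, 0.3 kcal/mol, lies within the 1.0 kcal/mol that covers eight cases of ten; the order of the two is called at B3LYP/def2-SVP and too close to call at B3LYP-D3(BJ)/def2-SVP.

How often such an estimate holds was counted on some computed cases of the class; for further cases it may hold less often.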